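Read the drawing at its reacting atoms: `C[C@@H:9](c1ccoc1)[OH:1].C[N:8]=[CH2:5]>>C[C:9](c1ccoc1)=[O:1].C[NH:8][CH3:5]`. The alcohol is a secondary one: its carbinol carbon C9 carries a methyl group, a furan ring, the oxygen O1 and the hydrogen H9, and O1 carries the hydrogen H1. The drawing gives C9 a defined configuration. The furan ring has five atoms, one of them oxygen, and the ring carbon that holds the side chain has no bond to that oxygen. The partner is a small imine. Its nitrogen N8 carries a methyl group and is double-bonded to C5, a methylene end with two hydrogens and nothing else on it. Two hydrogens cross from the alcohol to the imine: H9-C9 breaks and H9-C5 forms, taking one hydrogen from carbon to carbon, while O1-H1 breaks and H1-N8 forms, taking the other from oxygen to nitrogen. C9-O1 rises to a double bond and C5-N8 drops to a single bond. What is new is a ketone, with C9 now a carbonyl carbon, and dimethylamine, with the former H1 now on N8 and C5 now a methyl group. 54 reactions that we have computed ourselves make up a card (a summary in numbers, counted over reactions of one class) of this reaction's class: each is, as drawn, an uncatalysed transfer of two hydrogens from an alcohol to an imine; they all pair an alkanol, a primary alcohol, or a secondary alcohol with a methyl group on the carbinol carbon, with an imine of formaldehyde, an N-methyl aldimine of another aldehyde or an imine of acetone; their size: 7 to 11 non-hydrogen atoms in all. The setting: electronic energy, ωB97M-V/def2-TZVP//B3LYP-D3(BJ)/def2-SVP, the gas phase; a barrier is measured from the separated molecules. The card's median barrier is 29.4 kcal/mol, and eight of ten of its barriers lie between 28.1 kcal/mol and 31.3 kcal/mol. For a member left out, the estimate by the others' median lies 1.0 kcal/mol from its calculated barrier on the mean; it comes within two kcal/mol for 85% of the members. For this reaction the estimate, the median of the other members, is 29.5 kcal/mol. This reaction's own calculation finds a barrier of 27.1 kcal/mol. This barrier lies under the lower end of the span in which eight of ten of the card's barriers lie. The estimate is 2.4 kcal/mol too high; this miss is larger than the card's mean error, 1.0 kcal/mol. At the saddle point, H9-C5: between 1.51 Å and 1.54 Å in eight of ten of the card's reactions, 1.53 Å by the card's estimate, 1.51 Å in the calculation; H1-N8: between 1.10 Å and 1.16 Å in eight of ten of the card's reactions, 1.14 Å by the card's estimate, 1.18 Å in the calculation; H9-C9: between 1.26 Å and 1.29 Å in eight of ten of the card's reactions, 1.28 Å by the card's estimate, 1.28 Å in the calculation; O1-H1: between 1.32 Å and 1.47 Å in eight of ten of the card's reactions, 1.38 Å by the card's estimate, 1.30 Å in the calculation.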